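`C/[N+:6]([CH2-:5])=[CH:4]\C#N.CS[C:9]#[CH:8]`

The job is to find the bonds that have to be made and broken among C4, C5, C8 and C9, and the drawing holds them all: `C/[N+:6]([CH2-:5])=[CH:4]\C#N.CS[C:9]#[CH:8]>>CS[C:9]1=[CH:8][CH2:5][N:6](C)[C@H:4]1C#N`. As drawn, from left to right, this step is a 1,3-dipolar cycloaddition of an azomethine ylide to an alkyne. Two new bonds form, C4-C9 and C5-C8, both between carbons, and no bond breaks. C9-C8 drops from a triple to a double bond, and C4-N6 from a double to a single bond. C5-N6 is drawn as a single bond on both sides of the arrow.

Take the ylide partner atom by atom, the way you would check a substrate before setting anything up. Its spine runs C5, N6, C4. C5 is a methylene carbon with two hydrogens and a formal negative charge. N6 has a formal positive charge, carries a methyl group and is drawn with a double bond to C4. C4 carries one hydrogen and a cyano group. The two carbons that take up the new bonds are therefore different as drawn: one is a plain methylene, the other has the cyano group on it.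

The alkyne partner is a small molecule. C8 is the terminal carbon and carries one hydrogen. C9 carries a methylthio group, attached through sulfur. The pairing in the drawing joins the carbon with the cyano group, C4, to the carbon with the sulfur, C9, and joins the methylene carbon, C5, to the carbon with the hydrogen, C8. The cyano and methylthio groups thus end up on neighbouring atoms.

The product is a five-membered ring with one nitrogen in it. Going round from the nitrogen, the atoms are N6, C4, C9, C8 and C5. The double bond of the ring lies between C9 and C8, with the methylthio group on C9 and the hydrogen on C8. N6 is now a neutral ring nitrogen with its methyl group, and both formal charges are gone. C4 holds its hydrogen and cyano group and is drawn as a stereocentre. C5 is a ring methylene.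

Energies are electronic, at B3LYP-D3(BJ)/def2-SVP in the gas phase, counted from the complex of the two partners; how far a bond has come means the share made of its change in Wiberg bond order between the path's two ends. The step has a barrier of 3.6 kcal/mol and a reaction energy of -64.1 kcal/mol. At the saddle point C4-C9 measures 2.60 Å (bond order 0.16) and C5-C8 measures 2.34 Å (bond order 0.25). There the two forming bonds have come 19% of their way on the mean; in its class, 123 steps computed alike, the median is 21% and eight of ten lie between 15% and 23%: this step lies inside that span. Cut in two at their median reaction energy, -67.2 kcal/mol, these steps part so: the more downhill half has its saddle points at a median of 19%, the other half at 22%: in this class the bonds have come less far at the saddle points of the more downhill steps; this step is of the less downhill half. Beside two other classes computed alike, from the most downhill on, each with its median reaction energy and the median of how far the bonds have come at its saddle points: this step's own class, 123 steps: -67.2 kcal/mol, 21%; 68 steps of the kind a [2+2] cycloaddition of two ketenes to a cyclobutane-1,3-dione: -27.8 kcal/mol, 39%; 71 steps of the kind a 1,3-dipolar cycloaddition of nitrous oxide to an alkene: +0.9 kcal/mol, 42%. Eight of ten or more of the steps of this step's class keep within 6 points of its median; allow for as much on a next step of the class; less far the more downhill that next step is. At the more reliable ωB97M-V/def2-TZVP the median reaction energy for the 1,3-dipolar cycloaddition of nitrous oxide to an alkene would be about -5 kcal/mol in place of +0.9 kcal/mol, so over half of the steps counted for it are downhill, not uphill.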